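The bonds to be made and broken stand in `O=[C:3]1[CH:9]=[C:5](Br)[CH2:7]1>>O=[C:3]=[CH:9][C:5](Br)=[CH2:7]`: C3-C7 breaks, and no pair of unbonded atoms gains a new bond. The step drawn here, read from left to right, is an electrocyclic ring opening of a cyclobutenone to a vinylketene. The reactant is a cyclobutenone, and its ring holds four carbon atoms. C3 is the carbonyl carbon, doubly bonded to oxygen and singly bonded to C9 and C7. C9 bears one hydrogen and is doubly bonded to C5, the carbon that bears the bromine. C7 is a methylene group joining C5 to C3. The product is an open chain with oxygen at one end and C7 at the other. C3-C9 rises to a double bond, and C3 now has two double bonds, one to oxygen and one to C9, the ketene unit. C5-C7 rises to a double bond, with C7 as a methylene end. C9-C5 drops to a single bond, the link between the ketene unit and the bromine-bearing alkene. The two levels differ in how the energy is computed, not in the structures: the geometries are those of B3LYP-D3(BJ)/def2-SVP; each reaction energy is taken between the reactant and the product, each at its lowest located minimum; electronic energies in the gas phase are used throughout. From B3LYP-D3(BJ)/def2-SVP to ωB97M-V/def2-TZVP this step's reaction energy goes from -4.0 kcal/mol to -2.1 kcal/mol: a shift of +1.9 kcal/mol. For this class (919 counted steps), the median shift is +2.6 kcal/mol, with eight of ten between +1.2 kcal/mol and +4.1 kcal/mol; this step is among those counted and lies inside that span. On a further step of the class, add 2.6 kcal/mol to its reaction energy at B3LYP-D3(BJ)/def2-SVP to estimate the one at ωB97M-V/def2-TZVP, usually to within 1.5 kcal/mol, that span's farthest reach from its median; it is the shift's spread that the margin measures: how near either level comes to the true value is another matter. On this step: -4.0 kcal/mol plus 2.6 kcal/mol gives -1.4 kcal/mol; the calculation at ωB97M-V/def2-TZVP has -2.1 kcal/mol, 0.7 kcal/mol away, inside the margin.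

How often such an estimate holds was counted on some computed cases of the class; for further cases it may hold less often.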